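Student: How high is the barrier to opening this sulfur ring, and does that height depend on how I quote it?

Tutor: Let us read the drawing first: `COC[C:9]1=[CH:4][CH:6]=[CH:2][CH2:8][S:7]1>>COC[C:9](/[CH:4]=[CH:6]\[CH:2]=[CH2:8])=[S:7]`. The methoxymethyl group sits on C9, the ring carbon bonded to S7. C8, on the other side of S7, carries two hydrogens and no group. The ring has six atoms: S7, C9, C4, C6, C2 and C8. Its double bonds are drawn at C9-C4 and C6-C2. Across the arrow, S7-C8 breaks. S7-C9, C8-C2 and C6-C4 each rise to a double bond, and C2-C6 and C4-C9 each drop to a single bond.

As drawn, from left to right, this step is a six-electron ring opening of a 2H-thiopyran, in which the bond from sulfur to the saturated ring carbon breaks, to an open-chain thiocarbonyl compound with a cis middle double bond.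

What should that cost? The forecaster reasoned that the new carbon-sulfur pi bond was weak next to the sigma bond it replaced. It expected the open thiocarbonyl compound to lie above the ring. Conjugation with the diene would win back some energy, but that gain would fall short of making the opening downhill. The forecaster argued that breaking the sulfur-carbon sigma bond would be costly while the weak pi bond was only partly formed. The forecaster mistook the methoxymethyl group, which sits directly on the reacting carbon C9, for a remote one, and so judged it to have no more than a small effect on that climb.

To put numbers to all this, we need a convention. Unless the sentence names something else, read every energy as electronic energy at ωB97M-V/def2-TZVP on geometries from B3LYP-D3(BJ)/def2-SVP in the gas phase and every barrier as measured from the reactant at its lowest located minimum.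

On that footing the calculation gives a barrier that comes to 32.0 kcal/mol above the reactant at its lowest located minimum, in electronic energy at ωB97M-V/def2-TZVP//B3LYP-D3(BJ)/def2-SVP in the gas phase. The blind forecast of 30.0 kcal/mol for the barrier in electronic energy above the reactant at its lowest located minimum at ωB97M-V/def2-TZVP//B3LYP-D3(BJ)/def2-SVP in the gas phase lies 2.0 kcal/mol under the calculated value and counts as a hit.

A second starting point is the end of the path itself, and from there the count arrives at a barrier that comes to 32.0 kcal/mol above the minimum at the reactant end of the path, in electronic energy at ωB97M-V/def2-TZVP//B3LYP-D3(BJ)/def2-SVP in the gas phase.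

Now keep the structures and change the method for the energy. One set of structures, the saddle point and the minima on both sides as optimised at B3LYP-D3(BJ)/def2-SVP, gives a barrier in electronic energy above the reactant at its lowest located minimum in the gas phase of 24.2 kcal/mol at B3LYP-D3(BJ)/def2-SVP, 24.9 kcal/mol at B3LYP-D3(BJ)/def2-TZVP, 30.1 kcal/mol at M06-2X/6-31G(d), 30.0 kcal/mol at PBE0-D3(BJ)/def2-TZVP and 32.0 kcal/mol at ωB97M-V/def2-TZVP.

Each value can then be set against the level that supplied the geometries. Start with one comparison: with B3LYP-D3(BJ)/def2-SVP as the reference, B3LYP-D3(BJ)/def2-TZVP//B3LYP-D3(BJ)/def2-SVP moves the barrier, counted from the reactant at its lowest located minimum, by no more than 0.7 kcal/mol, in electronic energy in the gas phase: the two values count as about the same. Next, with B3LYP-D3(BJ)/def2-SVP as the reference, M06-2X/6-31G(d)//B3LYP-D3(BJ)/def2-SVP gives a barrier, counted from the reactant at its lowest located minimum, that is 5.9 kcal/mol higher, in electronic energy in the gas phase. Last, with B3LYP-D3(BJ)/def2-SVP as the reference, PBE0-D3(BJ)/def2-TZVP//B3LYP-D3(BJ)/def2-SVP gives a barrier, counted from the reactant at its lowest located minimum, that is 5.8 kcal/mol higher, in electronic energy in the gas phase.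

That leaves the question of where the step leads. The path ends at a reaction energy that comes to 26.1 kcal/mol between the minima at the two ends of the path, in electronic energy at ωB97M-V/def2-TZVP//B3LYP-D3(BJ)/def2-SVP in the gas phase. The reference level has a reaction energy that comes to 19.7 kcal/mol between the minima at the two ends of the path, in electronic energy at B3LYP-D3(BJ)/def2-SVP in the gas phase. The calculation also reaches a reaction energy that comes to 20.0 kcal/mol between the reactant and the product, each at its lowest located minimum, in electronic energy at ωB97M-V/def2-TZVP//B3LYP-D3(BJ)/def2-SVP in the gas phase. The blind forecast of 8.0 kcal/mol for the reaction energy in electronic energy between the reactant and the product, each at its lowest located minimum at ωB97M-V/def2-TZVP//B3LYP-D3(BJ)/def2-SVP in the gas phase lies 12.0 kcal/mol under the calculated value.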